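In `C[N:5]([O:3][CH2:7]C)[C:1](N)=O>>C[N+:5]([O-:3])([C:1](N)=O)[CH2:7]C`, C7-N5 has to be made and C7-O3 has to be broken. The steps classed with this one are steps that start from one molecule, taken from two public data sets and computed anew; they share one pattern of bonds with it: a carbon-nitrogen bond forms and a carbon-oxygen bond breaks. The class takes in which changing bonds share an atom and leaves out all else in a structure; in size the members go up to 10 non-hydrogen atoms.

What is the starting molecule? It is an open-chain urea with an ethoxy group and a methyl group on one of its two nitrogens. That nitrogen is N5. The other nitrogen is an amino group on the carbonyl carbon C1.

What stands at N5? It has three neighbours, all joined by single bonds: the methyl carbon, the carbonyl carbon C1 and O3. It carries no formal charge in the reactant.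

What stands at the other two reacting atoms? O3 has two neighbours, N5 and C7, and is also uncharged as drawn. C7 is the methylene end of the ethyl group, with two hydrogens and a methyl carbon beside its bond to O3.

What is new in the product? The ethyl group now stands on N5 through the new bond C7-N5, and the molecule is an amine oxide. N5 bears four groups and a formal positive charge. O3 has N5 as its one neighbour and bears a formal negative charge.

Barriers from the minimum at the reactant end of the path, in electronic energy, in the gas phase, on geometries optimised at B3LYP-D3(BJ)/def2-SVP. -0.9 kcal/mol: by so much this step's barrier moves from B3LYP/def2-SVP, 79.9 kcal/mol, to B3LYP-D3(BJ)/def2-SVP, 79.0 kcal/mol. The 120 steps of its class computed alike show -0.8 kcal/mol in the median for that change, eight of ten between -1.8 kcal/mol and -0.2 kcal/mol: this step lies inside that span. The class's median move, -0.8 kcal/mol, is smaller than the allowance, so it is the allowance that counts; the barrier at B3LYP-D3(BJ)/def2-SVP of a next step computed alike is estimated by its barrier at B3LYP/def2-SVP with the class's median added, give or take 1.0 kcal/mol: the sum lay that near in eight of ten or more of the steps counted. With nothing added this step's barriers at B3LYP/def2-SVP and at B3LYP-D3(BJ)/def2-SVP lie 0.9 kcal/mol apart; the class's median added gives a sum of 79.1 kcal/mol, 0.1 kcal/mol away: within the allowance. This step belongs to the 120 steps counted.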